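Here is the step, and you start with the groups on its reacting atoms: `CC(=O)OC[C:3]#[N+:8][CH-:6][C:1](C)=[CH2:5]>>CC(=O)OC[C:3]1=[N:8][CH:6]=[C:1](C)[CH2:5]1`. The step drawn here, read from left to right, is a 1,5-electrocyclisation of a C-vinyl nitrile ylide. What sits on C3? An acetoxymethyl group, and a triple bond joins C3 to N8, which carries the formal positive charge. N8 is bonded to C6, a carbon with one hydrogen and the formal negative charge. Next along the chain stands C1, which bears a methyl group and a double bond to C5, a methylene end. And the other side? The product is a neutral five-membered ring with one nitrogen among its ring atoms. You read those atoms as C3, N8, C6, C1 and C5. Which bond is new? C3-C5 forms, the one new bond of the step, and it links the carbon with the acetoxymethyl group to the methylene end. Which bonds are gone? None breaks as drawn. C1-C5 drops to a single bond, and C6-C1 rises to a double bond. The carbon-nitrogen triple bond of the reactant stands as a double bond on the product side. Both levels are run on one set of geometries, from B3LYP-D3(BJ)/def2-SVP; a reaction energy is the difference between the reactant and the product, each at its lowest located minimum; the energies are electronic, in the gas phase. At B3LYP-D3(BJ)/def2-SVP this step's reaction energy is -38.9 kcal/mol; at ωB97M-V/def2-TZVP it is -46.6 kcal/mol; the shift is -7.7 kcal/mol. Among the 99 steps counted for this class, the shift has its median at -8.9 kcal/mol; -9.8 kcal/mol to -7.5 kcal/mol holds eight of ten; among those counted, this step lies inside that span. Given a further step of the class, take 8.9 kcal/mol off the value at B3LYP-D3(BJ)/def2-SVP, and the result estimates its reaction energy at ωB97M-V/def2-TZVP, with a margin of 1.4 kcal/mol, as far as that span reaches from the median; the margin tells how well the one level can stand in for the other in this class, not how accurate either is. For this step the rule yields -38.9 kcal/mol less 8.9 kcal/mol, that is -47.8 kcal/mol, against -46.6 kcal/mol at ωB97M-V/def2-TZVP, a gap of 1.2 kcal/mol, inside the margin.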